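I start with what is drawn. One molecule is `C[C:6]#[N:3]`: a methyl group sits on C6, and C6 is triply bonded to N3. The other is `O/[CH:4]=[CH:8]\[NH2:9]`: C4 bears a hydroxyl group, C8 is doubly bonded to C4 and bears the amino nitrogen N9, and H9 is one of the hydrogens on N9. The product is `[H]/[N:9]=[CH:8]/[CH:4](O)/[C:6](C)=[N:3]\[H]`.

I go through the bonds. C6-C4 forms. N3-H9 forms. N9-H9 breaks. That is two new bonds and one broken bond. Then the bond orders as drawn. C4-C8 drops to a single bond. N9-C8 rises to a double bond. C6-N3 goes from triple to double. I follow the reacting atoms around: C6, C4, C8, N9, H9, N3, and back to C6. At the saddle point the reacting atoms form a ring of six atoms. The hydroxyl group stays on C4 and the methyl group stays on C6 throughout.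

Now the energies, and I need a convention for them: what follows is electronic energy at B3LYP-D3(BJ)/def2-SVP in the gas phase wherever nothing else is named, with each barrier counted from the separated molecules. The saddle point and the minima on both sides were optimised at B3LYP-D3(BJ)/def2-SVP. All other levels are single points on those geometries.

My questions are these. How high is the climb at the geometry's own level? What does each other level make of it? By how much does the number move from level to level?

I take the barriers as a set. In the calculation, the barrier in electronic energy above the separated molecules in the gas phase, always with the saddle point and the minima on both sides as optimised at B3LYP-D3(BJ)/def2-SVP, comes to 22.5 kcal/mol at B3LYP-D3(BJ)/def2-SVP, 28.2 kcal/mol at B3LYP/def2-SVP, 30.1 kcal/mol at M06-2X/def2-TZVP and 31.1 kcal/mol at ωB97M-V/def2-TZVP.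

Next the shifts, in the same order of levels. I begin with the level that keeps the basis set: set against B3LYP-D3(BJ)/def2-SVP, B3LYP/def2-SVP//B3LYP-D3(BJ)/def2-SVP raises the barrier, counted from the separated molecules, by 5.6 kcal/mol, both in electronic energy in the gas phase. I go on to the next level: set against B3LYP-D3(BJ)/def2-SVP, M06-2X/def2-TZVP//B3LYP-D3(BJ)/def2-SVP raises the barrier, counted from the separated molecules, by 7.6 kcal/mol, both in electronic energy in the gas phase. One level remains: set against B3LYP-D3(BJ)/def2-SVP, ωB97M-V/def2-TZVP//B3LYP-D3(BJ)/def2-SVP raises the barrier, counted from the separated molecules, by 8.6 kcal/mol, both in electronic energy in the gas phase.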